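Which bonds does this step make, and what stands at its reacting atoms?

In `Clc1ccccc1[N:1]=[N+:7]=[N-:2].CS(=O)(=O)[C:9]#[N:5]>>CS(=O)(=O)[c:9]1[n:1](-c2ccccc2Cl)[n:7][n:2][n:5]1`, each of the two molecules on the left carries one group at a reacting atom: N1 of the azide bears a benzene ring with a chlorine on the ring carbon ortho to N1, and C9 of the sulfonyl cyanide bears a methylsulfonyl group, whose sulfur also holds two oxygens and a methyl group.

As drawn, from left to right, this step is a 1,3-dipolar cycloaddition of an organic azide to a cyano group.

The azide is a chain of three nitrogens, N1, N7 and N2, with the chlorophenyl ring on N1. N7 carries a formal positive charge, and N2, the terminal atom, carries a formal negative charge. In the sulfonyl cyanide, C9 and N5 share a triple bond, and N5 is terminal, with no substituent.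

The right side holds one molecule, made of all the atoms of the two on the left. Its core is a five-membered ring of one carbon and four nitrogens. Going round that ring, the atoms are C9, N1, N7, N2 and N5, and N5 closes back onto C9.

Two bonds form: N1-C9 and N2-N5. As drawn, no bond breaks. C9-N5 is a triple bond on the left and a ring bond on the right. In the product, the chlorophenyl ring stands on N1 and the methylsulfonyl group on C9, with N7, N2 and N5 bare of substituents. The product has no formal charges.

All energies are electronic energies in the gas phase; the geometries come from B3LYP-D3(BJ)/def2-SVP and stay the same at both levels; each reaction energy is taken between the separate, relaxed molecules of the two sides.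

At B3LYP/def2-SVP this step's reaction energy is -29.8 kcal/mol; at B3LYP-D3(BJ)/def2-SVP it is -38.3 kcal/mol, a shift of -8.5 kcal/mol.

Over 31 counted steps of this class, shifts run from -8.5 kcal/mol to -5.7 kcal/mol in eight cases of ten, with a median of -6.8 kcal/mol; among those counted, this step lies at the lower end of that span.

For a further step of this class, the estimate of the reaction energy at B3LYP-D3(BJ)/def2-SVP is the value at B3LYP/def2-SVP less 6.8 kcal/mol, usually to within 1.7 kcal/mol, as far as that span reaches from the median; that margin is on the change of level alone.

Worked on this step, -29.8 kcal/mol less 6.8 kcal/mol makes -36.6 kcal/mol, against -38.3 kcal/mol at B3LYP-D3(BJ)/def2-SVP; the difference, 1.7 kcal/mol, is inside the margin; taken over unchanged, the value at B3LYP/def2-SVP would lie 8.5 kcal/mol from the one at B3LYP-D3(BJ)/def2-SVP.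

How often such an estimate holds was counted on some computed cases of the class; for further cases it may hold less often.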